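Look at the two structures with me, with nothing else at hand. The forecaster thought of a ring closure between a four-carbon unit and a two-carbon unit. Before we go into its reasoning, fix the names: partner A is `Cl[C:4]1=[CH:8][CH:1]=[CH:7]C1`, which bears C1, C4, C7 and C8, and partner B is `[CH2:9]=[C:2](Br)C=O`, which bears C2 and C9. Read off the drawing what must happen. C4-C9 forms and C7-C2 forms, and the reacting atoms make a ring of six at the transition state, which is exo and has the aldehyde's carbonyl group s-cis to the C2-C9 double bond. C4 bears the chlorine, C2 bears the bromine and the aldehyde group, C9 is a methylene end and C7 carries one hydrogen.

Which of the two new bonds did the forecaster picture as the tighter one? The forecaster reasoned that the aldehyde group would pull electron density out of the double bond of the two-carbon unit, so that C9 should be its most depleted carbon. It thought that the chlorine on C4 would feed density into that end of the four-carbon unit, which is probably mistaken: chlorine withdraws inductively from its own carbon, and its weak π donation goes towards C8 and the far end, C7. The forecaster therefore expected the contact between C4 and C9 to be the closer of the two. The other carbon, C2, was thought to be less activated and hemmed in by its two substituents, so its contact with C7 was expected to stay long. With both contacts still long, the forecaster argued that the four-carbon unit would have kept its conjugation, so the saddle point should sit on the early side. For the height of the climb, the forecaster weighed several things. It expected an easy reaction for partners of this sort, and it thought that the bromine would cost something yet also activate. The chlorine, it reasoned, would slow matters slightly.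

Now to the computed saddle point, which has a single imaginary frequency of 491i cm-1. What does it look like at the chlorine-bearing end? The optimised structure has C4-C9 at 2.01 Å at the transition state. On that contact, the forecast of 2.15 Å for C4-C9 is 0.14 Å longer than the calculated value and counts as a hit. And at the bromine-bearing end? There you find C7-C2 at 2.60 Å. The forecast of 2.50 Å for C7-C2 is 0.10 Å shorter than the calculated value and counts as a hit.

Lengths are one way of asking how far a bond has come; bond orders are another. A word on conventions for what comes next: the bond orders are of Wiberg's kind, in the IAO basis and the charges are IAO charges. In the calculation C4-C9 has made 49% of its change in bond order at the transition state, while C7-C2 has made 20% of its change in bond order. You can also ask about the pair as a whole: the two forming bonds have made 35% of their change in bond order on average. Where on the path does that put the saddle point? The blind forecast that the transition state would be early holds: the saddle point is early.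

You may ask as well whether charge moves between the two molecules. By the calculation, partner A has given up 0.17 e of charge at the transition state, and partner B has taken up 0.17 e of charge at the transition state.

That leaves the energy, and you need the convention here too: the level is B3LYP-D3(BJ)/def2-SVP in the gas phase and the energies are given in electronic energy, unless something else is named; a barrier is counted from the separated molecules. How high is the climb, and what is it made of? Splitting it into the cost of bending each molecule and what the bent molecules get back from each other, the 15.4 kcal/mol of electronic energy to distort partner A, the 9.9 kcal/mol of electronic energy to distort partner B and the electronic interaction energy of -20.5 kcal/mol between them add up to the barrier of 4.8 kcal/mol in electronic energy above the separated molecules at B3LYP-D3(BJ)/def2-SVP in the gas phase. As to the height, the blind forecast of 14.0 kcal/mol for the barrier in electronic energy above the separated molecules at B3LYP-D3(BJ)/def2-SVP in the gas phase lies 9.2 kcal/mol over the calculated value.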